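Question: for the addition of `CN(C)N` to `CC=O` that gives `COC(C)N(C)N`, what would a reader of the bare structures say about the barrier and the transition state, and what does the calculation give?

The forecaster could see the drawn structures, the list of bonds that change, the level and the medium. It could see no number of the calculation. The labelled reaction is `C[CH:3]=[O:7].C[N:9](N)[CH3:1]>>C[CH:3]([O:7][CH3:1])[N:9](C)N`. In the reactants, the methyl carbon C1 is bonded to N9 of the hydrazine, and C3 is doubly bonded to O7 in the aldehyde. In the product, C3 carries both N9 and a methoxy group made of O7 and C1. Between the two pictures, N9-C3 forms, C1-O7 forms and C1-N9 breaks. The double bond C3-O7 drops to a single bond. The four reacting atoms C1, N9, C3 and O7 form a ring of four at the transition state, and the product side is one molecule.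

The forecaster reasoned that a methyl transfer between two heteroatoms is costly in itself. It pictured the methyl carbon held weakly by both nitrogen and oxygen, and it thought that both partial bonds would be long. The forecaster argued that a ring of four atoms would force poor angles at the migrating carbon and at the new nitrogen-carbon contact. It thought that the oxygen of a plain aldehyde should be a poor nucleophile toward a saturated carbon. The forecaster held that the nucleophilic nitrogen and its amino neighbour would help somewhat, but it judged that this help could not offset the cost of the four-centre transfer. From this its guess for the barrier was made. The forecaster assumed that the overall change would be close to thermoneutral. It inferred that the methyl group should sit evenly between N9 and O7, with the breaking and the forming bond stretched to the same guessed length. The forecaster concluded that the transition state would stand centrally between the two sides.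

Now the geometry of the saddle point. The calculation gives lengths of 1.52 Å for N9-C3 and 2.10 Å for C1-O7 and 2.11 Å for C1-N9 at the transition state. A word on terms is needed next: by bond order is meant the Wiberg bond order in the IAO basis, by charge the IAO charge, at B3LYP-D3(BJ)/def2-SVP on the data set's geometries. The ring then shows a bond order of 0.86 for N9-C3 at the transition state, a bond order of 0.43 for C1-O7 and a bond order of 0.42 for C1-N9. The former carbonyl bond has a bond order of 1.15 for C3-O7. On how far each bond has come: N9-C3 has made 87% of its change in bond order, and C1-O7 has made 44% of its change in bond order. For the breaking bond, C1-N9 has made 59% of its change in bond order. Over the set, on average the three forming and breaking bonds stand at 63% of their change in bond order. The charges the calculation gives include a charge of -0.59 e on O7 and a charge of -0.25 e on C1.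

The question of height comes next, and with it a convention: what follows is electronic energy at B3LYP-D3/TZVP in the gas phase wherever nothing else is named, with each barrier counted from the separate reactants, each as the data set optimised it on its own. The energies are the RGD1 data set's own, at B3LYP-D3/TZVP; the set assigned the saddle point to this reaction with a trained classifier and reports no path followed from it at a DFT level; bond orders and charges are ours, at B3LYP-D3(BJ)/def2-SVP on the data set's geometries. For the forward direction the calculation gives a barrier of 58.0 kcal/mol in electronic energy at B3LYP-D3/TZVP in the gas phase (above the separate reactants, each as the data set optimised it on its own). Between the two sides it gives a reaction energy of -5.3 kcal/mol in electronic energy at B3LYP-D3/TZVP in the gas phase (between the molecules of the two sides, each as the data set optimised it on its own). At this level the calculation puts the reaction further downhill than the forecaster's guess of close to thermoneutral. For the way back it gives a 63.3 kcal/mol reverse barrier in electronic energy at B3LYP-D3/TZVP in the gas phase (above the product as the data set optimised it on its own).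

The verdicts follow, item by item. On the height: the blind forecast of 48.0 kcal/mol for the barrier in electronic energy at B3LYP-D3/TZVP in the gas phase (above the separate reactants, each as the data set optimised it on its own) came out 10.0 kcal/mol too low. On the forming bond to the methyl carbon: the blind forecast of 2.05 Å for C1-O7 at the transition state came out 0.05 Å too short, which counts as a hit. On the breaking bond: the forecast of 2.05 Å for C1-N9 came out 0.06 Å too short, which counts as a hit. On the place of the saddle point between the two sides: the blind forecast that the transition state would be central does not hold: this is a late transition state.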